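`[H]/N=[C:9](/N)[O:1]/[N:4]=[N:7]/[H]`

Notes to self on the shift of the amidine carbon from oxygen to nitrogen. Bond bookkeeping: C9-N4 forms and C9-O1 breaks. That is all the drawn structures demand. The full labelled step is `[H]/N=[C:9](/N)[O:1]/[N:4]=[N:7]/[H]>>[H]/N=[C:9](N)\[N+:4](=[N:7]/[H])[O-:1]`.

Reading the reactant `[H]/N=[C:9](/N)[O:1]/[N:4]=[N:7]/[H]`: C9 carries an imine nitrogen, an amino group and O1. O1 is bonded to N4, and N4 is doubly bonded to N7, which holds a hydrogen. In the product `[H]/N=[C:9](N)\[N+:4](=[N:7]/[H])[O-:1]` C9 sits on N4 directly. O1 stays on N4 as its only heavy-atom neighbour and is drawn with a negative formal charge, while N4 is drawn positive. So C9 hops from one end of the O1-N4 link to the other end. At the saddle point the reacting atoms C9, O1 and N4 form a ring of three atoms.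

Questions for later. How high is the climb through this three-membered arrangement? How does the number move when the same stationary points are re-evaluated at other levels? What does the dispersion term contribute?

Convention for everything below: barriers are counted from the minimum at the reactant end of the path; unless something else is named they are given in electronic energy, in the gas phase, at B3LYP-D3(BJ)/def2-SVP. The saddle point and both minima were optimised there, and every other level is a single point on those structures.

Starting with the geometry's own level, the calculation gives a barrier in electronic energy above the minimum at the reactant end of the path at B3LYP-D3(BJ)/def2-SVP in the gas phase that comes to 52.5 kcal/mol. Across the step it gives a reaction energy of 7.9 kcal/mol in electronic energy between the minima at the two ends of the path at B3LYP-D3(BJ)/def2-SVP in the gas phase.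

Next, the same level with the dispersion term switched off, where the calculation gives a barrier in electronic energy above the minimum at the reactant end of the path at B3LYP/def2-SVP//B3LYP-D3(BJ)/def2-SVP in the gas phase that comes to 52.9 kcal/mol. As for the correction itself, at B3LYP-D3(BJ)/def2-SVP, in electronic energy, the D3(BJ) dispersion term moves the barrier, counted from the minimum at the reactant end of the path, by 0.4 kcal/mol, which counts as about the same.

Then the first of the two remaining levels. The calculation gives a barrier in electronic energy above the minimum at the reactant end of the path at M06-2X/def2-TZVP//B3LYP-D3(BJ)/def2-SVP in the gas phase that comes to 58.0 kcal/mol. Against the starting value, in electronic energy in the gas phase, the change from B3LYP-D3(BJ)/def2-SVP to M06-2X/def2-TZVP//B3LYP-D3(BJ)/def2-SVP raises the barrier, counted from the minimum at the reactant end of the path, by 5.5 kcal/mol. The step itself comes out with a reaction energy of 13.1 kcal/mol in electronic energy between the minima at the two ends of the path at M06-2X/def2-TZVP//B3LYP-D3(BJ)/def2-SVP in the gas phase.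

Then the remaining level. Here the calculation gives a barrier in electronic energy above the minimum at the reactant end of the path at ωB97M-V/def2-TZVP//B3LYP-D3(BJ)/def2-SVP in the gas phase that comes to 56.1 kcal/mol, and for the step a reaction energy of 12.8 kcal/mol in electronic energy between the minima at the two ends of the path at ωB97M-V/def2-TZVP//B3LYP-D3(BJ)/def2-SVP in the gas phase. Against the starting value, in electronic energy in the gas phase, the change from B3LYP-D3(BJ)/def2-SVP to ωB97M-V/def2-TZVP//B3LYP-D3(BJ)/def2-SVP raises the barrier, counted from the minimum at the reactant end of the path, by 3.6 kcal/mol.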